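How does the ring in `COC(=O)c1ccc([C@:9]2(C(F)(F)F)[CH2:5][C:1](=O)[O:3]2)cc1` come apart, and how high is the barrier on each way out?

Begin with the bonds: on one way out C5-C9 breaks and O3-C1 breaks, and on the other C5-C1 breaks and C9-O3 breaks. You can read those labels off `COC(=O)c1ccc([C@:9]2(C(F)(F)F)[CH2:5][C:1](=O)[O:3]2)cc1`. C9 carries the trifluoromethyl group and the benzene ring with its ester group, C5 is a methylene carbon, C1 is the carbonyl carbon and O3 is the ring oxygen. The molecule holds a four-membered ring, and all four of its bonds take part.

Now look at what each path builds. On the loss of a ketene path, written out as `COC(=O)c1ccc([C@:9]2(C(F)(F)F)[CH2:5][C:1](=O)[O:3]2)cc1>>COC(=O)c1ccc([C:9](C(F)(F)F)=[O:3])cc1.O=[C:1]=[CH2:5]`, C5-C1 rises to a double bond and C9-O3 rises to a double bond. The products are the ketene `C=C=O` and the ketone `COC(=O)c1ccc(C(=O)C(F)(F)F)cc1`. On the loss of carbon dioxide path, written out as `COC(=O)c1ccc([C@@:9]2(C(F)(F)F)[CH2:5][C:1](=O)[O:3]2)cc1>>COC(=O)c1ccc([C:9](C(F)(F)F)=[CH2:5])cc1.O=[C:1]=[O:3]`, C5-C9 rises to a double bond and O3-C1 rises to a double bond. The products there are carbon dioxide, `O=C=O`, and the alkene `C=C(c1ccc(C(=O)OC)cc1)C(F)(F)F`. Each path breaks the two ring bonds that the other path turns into double bonds. The reactants drawn for the two paths are mirror images, and either enantiomer can take either path.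

Distances at a transition state tell us how stretched a bond is. For how far a bond has changed we also need bond orders, and the bond orders are of Wiberg's kind, in the IAO basis, at B3LYP-D3(BJ)/def2-SVP. Three things are open. How stretched are the breaking bonds at each transition state? How much of their change have they made there? And how high is each barrier?

Follow the loss of a ketene path to its saddle point, with C5-C9 and O3-C1 as the bonds to watch. The optimised structure has lengths of 2.19 Å for C5-C9 and 1.85 Å for O3-C1 at the transition state of the loss of a ketene path. How much of the change is done by then? The two breaking bonds have made 63% of their change in bond order on average.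

Now take the loss of carbon dioxide path, with C5-C1 and C9-O3 as the bonds to watch. Its saddle point shows lengths of 1.73 Å for C5-C1 and 2.23 Å for C9-O3 at the transition state of the loss of carbon dioxide path. How much of the change is done here? The two breaking bonds have made 59% of their change in bond order on average.

That brings us to the heights of the two barriers. The level is ωB97M-V/def2-TZVP//B3LYP-D3(BJ)/def2-SVP in the gas phase and the energies are given in electronic energy, unless something else is named; a barrier is counted from the reactant at its lowest located minimum. Setting the two paths side by side, from the loss of a ketene path to the loss of carbon dioxide path the barrier in electronic energy above the reactant at its lowest located minimum at ωB97M-V/def2-TZVP//B3LYP-D3(BJ)/def2-SVP in the gas phase goes down by 11.8 kcal/mol, from 58.4 kcal/mol to 46.6 kcal/mol. The loss of carbon dioxide path is favoured over the loss of a ketene path, of the paths computed.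

What sets the two transition states apart? Take the share of the bond change first: the mean share of their change in bond order that the two breaking bonds have made at the transition state of the loss of a ketene path, 63%, and that at the transition state of the loss of carbon dioxide path, 59%, are about the same. Next comes the question of how evenly the two breaking bonds move, and here the synchronicity at the transition state of the loss of a ketene path, 0.99, is larger than that at the transition state of the loss of carbon dioxide path, 0.60. Which bond has moved further on each path? At the transition state of the loss of a ketene path, C5-C9 and O3-C1 are about equally far along. At the transition state of the loss of carbon dioxide path, C5-C1 is less advanced than C9-O3. Where does each transition state stand along its own path? The transition state of the loss of a ketene path is late, and the transition state of the loss of carbon dioxide path is central.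

Then there are the products, set against the starting molecule: the reaction energy in electronic energy between the separate, relaxed molecules of the two sides at ωB97M-V/def2-TZVP//B3LYP-D3(BJ)/def2-SVP in the gas phase on the loss of carbon dioxide path, -9.2 kcal/mol, is lower than that on the loss of a ketene path, 32.6 kcal/mol.

And the geometry's own level? The barrier in electronic energy above the reactant at its lowest located minimum at B3LYP-D3(BJ)/def2-SVP in the gas phase on the loss of carbon dioxide path, 38.4 kcal/mol, is lower than that on the loss of a ketene path, 53.1 kcal/mol.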